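Notes to self: one step, forecast against calculation.

The forecaster saw the structures, the bonds that change, the level, the medium and the question asked, and it saw no number of the calculation. As drawn: `CCC[S:2][O:8][CH2:1][C:5]#[C:7]C(C)(C)C>>CCC[S@@:2](=[O:8])[C:7](C(C)(C)C)=[C:5]=[CH2:1]`. As drawn, from left to right, this step is a [2,3]-sigmatropic rearrangement of a propargylic sulfenate to an allenyl sulfoxide.

Reading the left side: a propyl group sits on S2, S2 is bonded to O8, O8 to the methylene carbon C1, C1 to C5, and C5 is triple-bonded to C7, which bears the tert-butyl group. Reading the right side: S2 keeps its propyl group, holds a double bond to O8 and has a new bond to C7, while C7, C5 and C1 make up two cumulated double bonds that end in a methylene. C7-S2 forms and C1-O8 breaks. C5-C1 rises to a double bond. O8-S2 gains double-bond character. C7-C5 is drawn triple on the left and double on the right. The new C7-S2 bond closes the chain S2, O8, C1, C5, C7, so the reacting atoms form a ring of five atoms at the transition state.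

The forecaster reasoned that a weak sulfur-oxygen single bond was being traded for a sulfur-oxygen bond with considerable double-bond character. It also reasoned that a new carbon-sulfur bond was being made at the cost of a carbon-oxygen bond. The forecaster judged the step clearly exothermic, so the transition state should sit on the reactant side of the path. The tert-butyl group on C7 was thought to raise the barrier somewhat and to stabilize the developing allene. The forecaster thought the sulfur lone pair a good nucleophile and the alkyne polarized toward accepting it, and it inferred a definite figure for the barrier from that. The forecaster expected C1-O8 to be stretched beyond its normal length and C7-S2 to stay well above the final carbon-sulfur bond length. Both features should mark the transition state as early.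

Now the calculation, beginning with the overall course: the path runs in one stage.

The breaking bond has a C1-O8 distance of 1.43 Å at the reactant end of the path, then a C1-O8 distance of 1.97 Å at the transition state. The forecast of 2.00 Å for C1-O8 proved 0.03 Å too long, which counts as a hit.

For the forming bond the optimised structures have a C7-S2 distance of 1.86 Å at the product end of the path and a C7-S2 distance of 2.31 Å at the transition state. The forecast of 2.45 Å for C7-S2 proved 0.14 Å too long, which counts as a hit.

Next, the bonding. By bond order is meant the Wiberg bond order in the IAO basis, by charge the IAO charge, at B3LYP-D3(BJ)/def2-SVP. The two drawn changes carry a C7-S2 bond order of 0.40 at the transition state and a C1-O8 bond order of 0.42. Around the ring the calculation places a C5-C1 bond order of 1.47, an O8-S2 bond order of 1.14 and a C7-C5 bond order of 2.28. C7-S2 stands at 51% of its change in bond order, and C1-O8 stands at 57% of its change in bond order. The two forming and breaking bonds have made 54% of their change in bond order on average, with a synchronicity of 0.94 at the transition state. As for where the step stands on its path, the blind forecast that the transition state would be early does not hold: the saddle point is central.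

Charges on the sulfur side of the ring come next. The computed pair for sulfur is 0.32 e on S2 at the reactant end of the path and 0.67 e on S2 at the transition state. Its oxygen neighbour has -0.50 e on O8 at the reactant end of the path and -0.68 e on O8 at the transition state.

Energies close these notes. Unless something else is named, an energy here is an electronic energy at ωB97M-V/def2-TZVP on geometries from B3LYP-D3(BJ)/def2-SVP in the gas phase and a barrier is counted from the minimum at the reactant end of the path. The step comes out with a -1.9 kcal/mol reaction energy at ωB97M-V/def2-TZVP//B3LYP-D3(BJ)/def2-SVP in the gas phase, in electronic energy, between the minima at the two ends of the path. At this level the step is less exothermic than the forecaster expected. A look at the medium comes before the height of the climb. At B3LYP-D3(BJ)/def2-SVP, in electronic energy, a conductor-like polarizable continuum model of acetonitrile in place of the gas phase moves the barrier, counted from the reactant at its lowest located minimum, by 0.3 kcal/mol: the two values count as about the same. At B3LYP-D3(BJ)/def2-SVP, in electronic energy, the SMD (solvation model based on density) continuum model of toluene in place of the gas phase moves the barrier, counted from the reactant at its lowest located minimum, by 0.9 kcal/mol: the two values count as about the same. Now the height itself, across the methods. Keeping the structures of the saddle point and of the minima on both sides as B3LYP-D3(BJ)/def2-SVP gave them, the barrier in electronic energy above the minimum at the reactant end of the path in the gas phase is 21.0 kcal/mol at B3LYP-D3(BJ)/def2-SVP, 27.1 kcal/mol at M06-2X/6-311+G(d,p), 17.1 kcal/mol at PBE0-D3(BJ)/def2-TZVP, 27.9 kcal/mol at ωB97X-D/def2-SVP and 22.4 kcal/mol at ωB97M-V/def2-TZVP. The blind forecast of 17.0 kcal/mol for the barrier in electronic energy above the minimum at the reactant end of the path at ωB97M-V/def2-TZVP//B3LYP-D3(BJ)/def2-SVP in the gas phase proved 5.4 kcal/mol too low.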